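Student: When somebody quotes "the barrier" for this cycloaddition, which number do they mean?

Tutor: Start with the structures. In `Br[c:1]1o[cH:2][cH:5][cH:6]1` the bromine sits on C1, next to the ring oxygen, while C2 on the other side of that oxygen carries only a hydrogen. In `C=CC(=O)[CH:4]=[CH2:3]` the reacting alkene is C4-C3; C4 bears the carbonyl group, which has a second vinyl group on its far side, and C3 is a plain methylene end. The product is `C=CC(=O)[C@@H:4]1[C@@:1]2(Br)O[C@H:2]([CH:5]=[CH:6]2)[CH2:3]1`. C1-C4 forms and C2-C3 forms. C6-C5 rises to a double bond. C4-C3 drops to a single bond. The reacting atoms make a ring of six atoms at the transition state, which is endo and s-cis, and the oxygen ends up as a bridge.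

A forecaster who saw only these structures reasoned as follows. It thought that the carbonyl group on C4 would make the alkene a willing acceptor toward the furan. The forecaster argued that the bromine on C1 would pull some electron density from the diene and would make the approach of C4 more difficult. The barrier was therefore expected to lie somewhat above that of an unsubstituted furan with a simple enone. For the reaction energy, the forecaster reasoned that two new sigma bonds in place of two pi bonds should pay well. It thought that the furan would give back much of this by giving up its delocalisation and by taking on the oxygen bridge, and that the bromine at the bridgehead would trim the gain further.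

Now a convention is needed: barriers are counted from the separated molecules; unless something else is named they are given in electronic energy, in the gas phase, at ωB97M-V/def2-TZVP//B3LYP-D3(BJ)/def2-SVP. With that fixed, the saddle point has a barrier of 15.0 kcal/mol in electronic energy above the separated molecules at ωB97M-V/def2-TZVP//B3LYP-D3(BJ)/def2-SVP in the gas phase. The blind forecast of 19.0 kcal/mol for the barrier in electronic energy above the separated molecules at ωB97M-V/def2-TZVP//B3LYP-D3(BJ)/def2-SVP in the gas phase lies 4.0 kcal/mol over the calculated value. On the energy of the product side, the blind forecast of -13.0 kcal/mol for the reaction energy in electronic energy between the separate, relaxed molecules of the two sides at ωB97M-V/def2-TZVP//B3LYP-D3(BJ)/def2-SVP in the gas phase lies 4.8 kcal/mol over the calculated value.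

The starting point of the count comes next. The two partners form a complex on their way, and counting from it the same saddle point shows a barrier of 20.6 kcal/mol in electronic energy above the complex of the two partners at ωB97M-V/def2-TZVP//B3LYP-D3(BJ)/def2-SVP in the gas phase. For the geometry's own level, counted from the complex of the two partners the barrier in electronic energy at B3LYP-D3(BJ)/def2-SVP in the gas phase is 7.6 kcal/mol higher than counted from the separated molecules. The depth of the complex is no sharp number here: in a double-zeta basis close partners borrow each other's basis functions, and that lowers both the complex and the transition state by a few kcal/mol against the separated molecules.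

Then the level of theory, with the structures left untouched: on the geometries optimised at B3LYP-D3(BJ)/def2-SVP, the saddle point's and those of the minima on both sides, the barrier in electronic energy above the separated molecules in the gas phase comes to 9.7 kcal/mol at B3LYP-D3(BJ)/def2-SVP, 19.1 kcal/mol at B3LYP/6-31G(d), 9.1 kcal/mol at B3LYP-D3(BJ)/6-31G(d) and 15.0 kcal/mol at ωB97M-V/def2-TZVP. Two of these can be put against the level of the geometries. Set against B3LYP-D3(BJ)/def2-SVP, B3LYP/6-31G(d)//B3LYP-D3(BJ)/def2-SVP raises the barrier, counted from the separated molecules, by 9.4 kcal/mol, both in electronic energy in the gas phase. Set against B3LYP-D3(BJ)/def2-SVP, B3LYP-D3(BJ)/6-31G(d)//B3LYP-D3(BJ)/def2-SVP moves the barrier, counted from the separated molecules, by 0.6 kcal/mol, which counts as about the same, both in electronic energy in the gas phase.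

The medium is the remaining setting. For the polar solvent, going from the gas phase to the SMD (solvation model based on density) continuum model of acetonitrile at B3LYP-D3(BJ)/def2-SVP, in electronic energy, moves the barrier, counted from the separated molecules, by 0.5 kcal/mol, which counts as about the same. For the nonpolar one, going from the gas phase to the SMD (solvation model based on density) continuum model of toluene at B3LYP-D3(BJ)/def2-SVP, in electronic energy, moves the barrier, counted from the separated molecules, by 0.1 kcal/mol, which counts as about the same.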